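To name the bonds we have to make and break, we write the whole step on the board: `Brc1ccc([N+:1]([CH-:6][CH:7]=[CH2:5])=[CH2:3])cc1>>Brc1ccc([N:1]2[CH:6]=[CH:7][CH2:5][CH2:3]2)cc1`. Start at the left. N1 carries a positive charge and is double-bonded to C3, and its neighbour C6 carries a negative charge. C6 is joined to C7, and C7 is double-bonded to C5, so the chain runs C3, N1, C6, C7, C5, with a methylene end at each terminus.

Now the right-hand side. C3-C5 forms, and this new bond joins the two methylene ends. No bond breaks. N1-C3 drops to a single bond, C7-C5 drops to a single bond, and C6-C7 rises to a double bond. The bromophenyl group stays on nitrogen as drawn.

As drawn, from left to right, this step is a 1,5-electrocyclisation of a C-vinyl azomethine ylide.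

The structures give us the bond changes and leave us with questions. How high is the saddle point between the two ends? From which point do we start counting? If we hold the geometries and change the level, how far does the number move, and how far does it move when we bring in a solvent? One saddle point can carry several numbers, all correct, so each one needs its label.

Before we write any energy, we agree on a convention: energies are given in electronic energy at ωB97M-V/def2-TZVP//B3LYP-D3(BJ)/def2-SVP in the gas phase, unless something else is named, and a barrier is counted from the reactant at its lowest located minimum. With that on the board, the step has a 7.3 kcal/mol barrier in electronic energy above the reactant at its lowest located minimum at ωB97M-V/def2-TZVP//B3LYP-D3(BJ)/def2-SVP in the gas phase.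

Now the starting point. The path to the saddle point has an end of its own on the reactant side, and that end gives us a second zero to write beside the first. Counted from there, the climb comes out as an 8.0 kcal/mol barrier in electronic energy above the minimum at the reactant end of the path at ωB97M-V/def2-TZVP//B3LYP-D3(BJ)/def2-SVP in the gas phase.

Next we leave every geometry where it stands and change the method that evaluates the energy. The barrier in electronic energy above the reactant at its lowest located minimum in the gas phase, always with the saddle point and the minima on both sides as optimised at B3LYP-D3(BJ)/def2-SVP, comes to 8.9 kcal/mol at B3LYP-D3(BJ)/def2-SVP, 9.4 kcal/mol at B3LYP/6-31G(d), 8.1 kcal/mol at PBE0-D3(BJ)/def2-TZVP, 8.5 kcal/mol at ωB97X-D/def2-TZVP and 7.3 kcal/mol at ωB97M-V/def2-TZVP. We can also hold these numbers against the level that supplied the geometries. Taking them in turn, set against B3LYP-D3(BJ)/def2-SVP, B3LYP/6-31G(d)//B3LYP-D3(BJ)/def2-SVP moves the barrier, counted from the reactant at its lowest located minimum, by 0.5 kcal/mol, which counts as about the same, both in electronic energy in the gas phase. Next on the board, set against B3LYP-D3(BJ)/def2-SVP, PBE0-D3(BJ)/def2-TZVP//B3LYP-D3(BJ)/def2-SVP moves the barrier, counted from the reactant at its lowest located minimum, by 0.8 kcal/mol, which counts as about the same, both in electronic energy in the gas phase. And for the third, set against B3LYP-D3(BJ)/def2-SVP, ωB97X-D/def2-TZVP//B3LYP-D3(BJ)/def2-SVP moves the barrier, counted from the reactant at its lowest located minimum, by 0.4 kcal/mol, which counts as about the same, both in electronic energy in the gas phase.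

Last comes the solvent, with two models for each of two solvents. For the first solvent, going from the gas phase to a conductor-like polarizable continuum model of acetonitrile at B3LYP-D3(BJ)/def2-SVP, in electronic energy, moves the barrier, counted from the reactant at its lowest located minimum, by 0.3 kcal/mol, which counts as about the same. With its other model, going from the gas phase to the SMD (solvation model based on density) continuum model of acetonitrile at B3LYP-D3(BJ)/def2-SVP, in electronic energy, moves the barrier, counted from the reactant at its lowest located minimum, by 0.8 kcal/mol, which counts as about the same. Turning to the second solvent, going from the gas phase to a conductor-like polarizable continuum model of toluene at B3LYP-D3(BJ)/def2-SVP, in electronic energy, moves the barrier, counted from the reactant at its lowest located minimum, by 0.1 kcal/mol, which counts as about the same. And with its other model, going from the gas phase to the SMD (solvation model based on density) continuum model of toluene at B3LYP-D3(BJ)/def2-SVP, in electronic energy, moves the barrier, counted from the reactant at its lowest located minimum, by 0.4 kcal/mol, which counts as about the same.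

Where does the step lead? It leads to `Brc1ccc([N:1]2[CH:6]=[CH:7][CH2:5][CH2:3]2)cc1`, with a five-membered ring on the bromophenyl group. In that ring the double bond stands between C6 and C7, and the formal charges of the reactant are gone. We write down a -48.6 kcal/mol reaction energy in electronic energy between the minima at the two ends of the path at ωB97M-V/def2-TZVP//B3LYP-D3(BJ)/def2-SVP in the gas phase. We also write down a -43.4 kcal/mol reaction energy in electronic energy between the minima at the two ends of the path at B3LYP-D3(BJ)/def2-SVP in the gas phase.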